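Start with the groups at the reacting atoms, as you can read them off the drawing: `Clc1ccccc1[C:9]([CH:5]=[C:10]=[O:7])=[O:1].C1C[C:6](=[O:8])C1>>Clc1ccccc1[C:9]1=[CH:5][C:10](=[O:7])[O:8][C:6]2(CCC2)[O:1]1`. As drawn, from left to right, this step is a [4+2] cycloaddition of an alpha-oxoketene with a carbonyl compound to a 1,3-dioxin-4-one. What do you have on the left? The oxoketene carries an ortho-chlorophenyl group on the ketone carbon C9, whose oxygen is O1. The chlorine stands on the aryl ring one position away from the carbon attached to C9. C5 bears one hydrogen and links that ketone to the ketene carbon C10, whose oxygen is O7. The partner is cyclobutanone, a ring of four carbon atoms with a ketone group. Its carbonyl carbon is C6 and its oxygen is O8, and two methylene groups of the ring flank C6.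

And on the right? There is one molecule, with a new ring of six atoms. Which bonds are new? Two bonds form: O1-C6 joins the ketone oxygen of the oxoketene to the carbonyl carbon of cyclobutanone, and C10-O8 joins the ketene carbon to the oxygen of cyclobutanone. Which bonds are gone? The drawing shows none lost outright; what it shows is a shift of double bonds. O1-C9 drops to a single bond, C5-C10 drops to a single bond, and C6-O8 drops to a single bond, while C9-C5 rises to a double bond. What do the reacting atoms become? C6 is now a spiro carbon, shared by the new ring and the cyclobutane ring. C10 is the carbonyl carbon of a ring ester, and O1 links C9 to C6.

Energies, geometries and harmonic frequencies alike come from B3LYP-D3(BJ)/def2-SVP, gas phase; the class is one in which two molecules become one; a reaction energy here is the product side's energy less the reactant side's, taken between the separate, relaxed molecules of the two sides; free energies are for ideal gases at 298.15 K, each species at 1 atm. This step has an electronic reaction energy of -30.5 kcal/mol; in free energy it stands at -10.0 kcal/mol: a correction of +20.5 kcal/mol. Two molecules end as one, so free motion has turned into vibration: the entropy term alone comes to +16.7 kcal/mol; beside the entropy term stands +3.8 kcal/mol of zero-point energy and thermal enthalpy. Taking every class together, over 22,021 computed steps in which two molecules become one, none larger than 28 non-hydrogen atoms, the median of the corrections is +18.1 kcal/mol and four in five fall between +16.1 kcal/mol and +19.7 kcal/mol; for a step whose class is not counted, that gives: electronic reaction energy plus 18.1 kcal/mol, margin 2.0 kcal/mol. That count is mostly of cycloadditions, though, and a whole class of any kind can lie outside its margin, often at about 15 kcal/mol. The 473 steps counted for this class have their median correction at +19.7 kcal/mol, and four in five of the corrections lie between +18.8 kcal/mol and +20.5 kcal/mol; the step told here stands at the upper end of that range. To estimate the reaction energy in free energy of a further step of this class, add 19.7 kcal/mol to its electronic reaction energy and allow 0.9 kcal/mol, as far as that range reaches from the median; it is the correction's spread that the margin measures: how accurate the reaction energy is at this level is another matter. This step by the coarser rule: -12.4 kcal/mol, against -10.0 kcal/mol from the calculation, a gap of 2.4 kcal/mol, outside that rule's margin of 2.0 kcal/mol. With the class known, -30.5 kcal/mol plus 19.7 kcal/mol comes to -10.8 kcal/mol, which leaves 0.8 kcal/mol to the computed -10.0 kcal/mol, inside the class's margin of 0.9 kcal/mol; the nearer estimate is the class's.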